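`[CH2:2]=[NH+:6][CH2-:7].C[C:9](C)=[CH:3]C1CCC1`

A student asks: what happens to this cycloaddition when the cyclobutyl group on C3 gives way to a 1,3-dioxolan-2-yl group?

Begin with the drawing: `[CH2:2]=[NH+:6][CH2-:7].C[C:9](C)=[CH:3]C1CCC1>>C[C:9]1(C)[CH2:2][NH:6][CH2:7][C@@H:3]1C1CCC1`. The alkene carries two methyl groups on C9, and C3 carries one hydrogen and the group that varies. The other member's alkene is `C[C:9](C)=[CH:3]C1OCCO1`. The change therefore sits on C3, an atom that gains a bond. In one member the carbon joined to C3 belongs to a four-membered ring of carbons. In the other it stands between the two oxygens of a five-membered ring. The dipole `[CH2:2]=[NH+:6][CH2-:7]` has N6 in the middle and the carbons C2 and C7 at its ends. Two bonds form, C2-C9 and C7-C3, while C2-N6 and C9-C3 each drop to a single bond.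

From the structures alone, the forecaster reasoned that the barrier would depend on how well the alkene accepts electron density from the dipole. The forecaster thought the cyclobutyl group would donate weakly and make the alkene a slightly poorer partner. The forecaster argued that the two oxygens would pull electron density from the alkene and make C3 more electrophilic. It expected the 1,3-dioxolan-2-yl member to have the lower barrier. It reasoned that the gap would stay limited because the pull would act by induction alone through one saturated carbon.

For the energies, unless the sentence names something else, read every energy as electronic energy at ωB97M-V/def2-TZVP on geometries from B3LYP-D3(BJ)/def2-SVP in the gas phase and every barrier as measured from the separated molecules. The blind forecast that the 1,3-dioxolan-2-yl member would have the lower barrier holds: the barrier in electronic energy above the separated molecules at ωB97M-V/def2-TZVP//B3LYP-D3(BJ)/def2-SVP in the gas phase for the 1,3-dioxolan-2-yl member, 0.6 kcal/mol, is lower than that for the cyclobutyl member, 2.7 kcal/mol. On the size of the gap, the blind forecast of 1.5 kcal/mol for the gap by which the 1,3-dioxolan-2-yl member would lie below the other, both barriers taken in electronic energy above the separated molecules at ωB97M-V/def2-TZVP//B3LYP-D3(BJ)/def2-SVP in the gas phase, came out 0.6 kcal/mol too small, which counts as a hit. Set side by side, the barrier in electronic energy above the separated molecules at ωB97M-V/def2-TZVP//B3LYP-D3(BJ)/def2-SVP in the gas phase of the 1,3-dioxolan-2-yl member lies 2.1 kcal/mol below that of the cyclobutyl member.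

Now open up the two transition states. The bond that reaches the changed atom is C7-C3, and that is the one to ask about next. C7-C3 at the transition state of the 1,3-dioxolan-2-yl member, 2.56 Å, is longer than that bond at the transition state of the cyclobutyl member, 2.52 Å.

For the progress of each bond, bond orders are Wiberg bond orders in the IAO basis, at B3LYP-D3(BJ)/def2-SVP. Turning to the other new bond and to that progress, the two members are about the same in the C2-C9 distance, the share of its change in bond order that C2-C9 has made and the share of its change in bond order that C7-C3 has made, all at the transition state. Inside the cyclobutyl member, C7-C3 at the transition state of the cyclobutyl member, 2.52 Å, is longer than C2-C9, 2.45 Å, and at the transition state of the cyclobutyl member, C2-C9 and C7-C3 are about equally far along. The other member has the same two bonds to compare: C7-C3 at the transition state of the 1,3-dioxolan-2-yl member, 2.56 Å, is longer than C2-C9, 2.43 Å, and at the transition state of the 1,3-dioxolan-2-yl member, C2-C9 and C7-C3 are about equally far along. As for the place of this point on the path, the transition state is early in both members.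

Then look at where the step ends, with the ring of five atoms closed: the reaction energy in electronic energy between the separate, relaxed molecules of the two sides at ωB97M-V/def2-TZVP//B3LYP-D3(BJ)/def2-SVP in the gas phase for the 1,3-dioxolan-2-yl member, -73.3 kcal/mol, is lower than that for the cyclobutyl member, -71.5 kcal/mol.

One more comparison uses the energies from the method that supplied the geometries: the barrier in electronic energy above the separated molecules at B3LYP-D3(BJ)/def2-SVP in the gas phase for the 1,3-dioxolan-2-yl member, -3.1 kcal/mol, is lower than that for the cyclobutyl member, 0.4 kcal/mol.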